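We begin where the forecaster began, with its first look at the two structures on the board: `C/[N+:5]([CH2-:3])=[CH:2]\[C:7](C)=O.C/[CH:9]=[CH:1]\CC#N>>C[N:5]1[CH2:3][C@@H:1](CC#N)[C@@H:9](C)[C@@H:2]1[C:7](C)=O`. As drawn, from left to right, this step is a 1,3-dipolar cycloaddition of an azomethine ylide to an alkene. Partner A is `[CH2-:3]/[N+:5](C)=[CH:2]/[C:7](C)=O`, which bears C2, C3, N5 and C7, and partner B is `C/[CH:9]=[CH:1]\CC#N`, which bears C1 and C9. Reading the drawing, C2 carries the acetyl group, C3 is the methylene end, and N5 with its methyl stands between them. On the alkene, C9 bears a methyl group and C1 a cyanomethyl group. Two bonds form, C2-C9 and C3-C1. The product as drawn holds a five-membered ring.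

The forecaster reasoned that the acetyl group on C2 would draw negative charge out of the ylide. That should make the dipole less reactive and push the barrier up. C2 should also be the less nucleophilic end, with the nucleophilic character expected to sit mostly on C3. The forecaster judged the alkene a weak dipolarophile because a methylene insulated its cyano group. The forecaster concluded that a stabilised dipole and an unactivated alkene should leave the barrier raised. The forecaster expected C3-C1 to be the shorter of the two forming bonds and C2-C9 the longer. The forecaster thought the dipole should drive that difference, with the alkene adding no strong bias. The transition state should sit near the middle of the path.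

Now to the calculation, and to the height of the climb. Unless the sentence names something else, read every energy as enthalpy at ωB97M-V/def2-TZVP on geometries from B3LYP-D3(BJ)/def2-SVP in the gas phase and every barrier as measured from the separated molecules. In the calculation, the barrier in enthalpy above the separated molecules in the gas phase, always with the saddle point and the minima on both sides as optimised at B3LYP-D3(BJ)/def2-SVP, comes to 4.1 kcal/mol at ωB97X-D/6-311+G(d,p), 2.3 kcal/mol at ωB97X-D/def2-SVP and 4.6 kcal/mol at ωB97M-V/def2-TZVP. The blind forecast of 17.5 kcal/mol for the barrier in enthalpy above the separated molecules at ωB97M-V/def2-TZVP//B3LYP-D3(BJ)/def2-SVP in the gas phase proved 12.9 kcal/mol too high. The path has a single stage, and the saddle point carries a single imaginary frequency of 361i cm-1. Beyond it the path ends at the product, with a -57.3 kcal/mol reaction energy at ωB97M-V/def2-TZVP//B3LYP-D3(BJ)/def2-SVP in the gas phase, in enthalpy, between the separate, relaxed molecules of the two sides.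

Now the two forming bonds, one end of the dipole at a time. At the acetyl end the optimised structure has C2-C9 at 2.43 Å at the transition state. The forecast of 2.45 Å for C2-C9 proved 0.02 Å too long, which counts as a hit. At the methylene end the saddle point has C3-C1 at 2.29 Å. The forecast of 2.20 Å for C3-C1 proved 0.09 Å too short, which counts as a hit.

Next we look at the orbitals of the separate partners. Partner A brings the HOMO of partner A at -5.2 eV at B3LYP-D3(BJ)/def2-SVP and the LUMO of partner A at -1.5 eV at B3LYP-D3(BJ)/def2-SVP. Partner B brings the HOMO of partner B at -7.4 eV at B3LYP-D3(BJ)/def2-SVP and the LUMO of partner B at -0.2 eV at B3LYP-D3(BJ)/def2-SVP. For the pairing of the two, the gap from the HOMO of partner A to the LUMO of partner B at B3LYP-D3(BJ)/def2-SVP, 5.0 eV, is smaller than the gap from the HOMO of partner B to the LUMO of partner A at B3LYP-D3(BJ)/def2-SVP, 5.9 eV.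

What does it cost to bring each partner to its shape at the saddle point? The electronic distortion energy of partner A at B3LYP-D3(BJ)/def2-SVP in the gas phase, 9.7 kcal/mol, and that of partner B, 9.0 kcal/mol, are about the same. Against that cost stands an electronic interaction energy of -19.0 kcal/mol between the two distorted partners at the transition state at B3LYP-D3(BJ)/def2-SVP in the gas phase.

Before we count electrons or bond orders, we fix the terms: by bond order is meant the Wiberg bond order in the IAO basis, by charge the IAO charge, at B3LYP-D3(BJ)/def2-SVP. Across the saddle point, partner A has given up 0.09 e of charge at the transition state, and partner B has taken up 0.09 e of charge at the transition state.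

How far have the bonds come by then? The saddle point shows a bond order of 0.26 for C2-C9 at the transition state and a bond order of 0.34 for C3-C1. In the old framework it shows a bond order of 1.55 for C9-C1 and a bond order of 1.36 for C3-N5. For the forming pair, the two forming bonds have made 31% of their change in bond order on average. The blind forecast that the transition state would be central does not hold: the transition state is early.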